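Notes to self on the rearrangement `C[C@:8](F)([CH2:3][CH:1]=[CH2:9])[CH:2]=[CH2:6]>>C/[C:8](F)=[CH:2]/[CH2:6][CH2:9][CH:1]=[CH2:3]`. Start with what sits where in `C[C@:8](F)([CH2:3][CH:1]=[CH2:9])[CH:2]=[CH2:6]`. C8 is the quaternary carbon: it carries a methyl group, a fluorine, the vinyl arm C2 and C6, and the allyl arm that begins at the methylene C3. C3 is bonded to C1, and C1 is doubly bonded to the terminal methylene C9. C6 is the other terminal methylene. The two chain ends, C9 and C6, are both unsubstituted; all the substitution is on C8.

Reading across to `C/[C:8](F)=[CH:2]/[CH2:6][CH2:9][CH:1]=[CH2:3]`: C9-C6 forms and C3-C8 breaks. C1-C3 rises to a double bond, as does C8-C2. C9-C1 drops to a single bond, and C2-C6 does likewise. In the product the fluorine and the methyl group sit on an alkene carbon, C8, and C3 has become a terminal methylene. At the saddle point the reacting atoms C9, C1, C3, C8, C2 and C6 form a ring of six atoms, in a chair shape.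

The structures of the saddle point and of the minima on both sides were optimised at B3LYP-D3(BJ)/def2-SVP; each other level is a single point on those structures. Open questions for later: how high is the barrier at the level of the geometry? What does each other level make of that same barrier? What does the dispersion term do to it? Where does the product lie against the reactant?

Convention before any energy: the level is B3LYP-D3(BJ)/def2-SVP in the gas phase and the energies are given in electronic energy, unless something else is named; a barrier is counted from the reactant at its lowest located minimum.

Barriers, one functional after another and then one basis set after another: keeping the structures of the saddle point and of the minima on both sides as B3LYP-D3(BJ)/def2-SVP gave them, the barrier in electronic energy above the reactant at its lowest located minimum in the gas phase is 32.7 kcal/mol at B3LYP-D3(BJ)/def2-SVP, 35.2 kcal/mol at B3LYP/def2-SVP, 36.4 kcal/mol at M06-2X/6-311+G(d,p), 33.5 kcal/mol at PBE0-D3(BJ)/def2-SVP and 33.1 kcal/mol at PBE0-D3(BJ)/def2-TZVP.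

Reaction energies next, same order of levels. For the level of the geometry the calculation finds a -2.1 kcal/mol reaction energy in electronic energy between the separate, relaxed molecules of the two sides at B3LYP-D3(BJ)/def2-SVP in the gas phase. With the dispersion term left out there is a -2.9 kcal/mol reaction energy in electronic energy between the separate, relaxed molecules of the two sides at B3LYP/def2-SVP//B3LYP-D3(BJ)/def2-SVP in the gas phase. The next level yields a -0.2 kcal/mol reaction energy in electronic energy between the separate, relaxed molecules of the two sides at M06-2X/6-311+G(d,p)//B3LYP-D3(BJ)/def2-SVP in the gas phase. Then come a -2.9 kcal/mol reaction energy in electronic energy between the separate, relaxed molecules of the two sides at PBE0-D3(BJ)/def2-SVP//B3LYP-D3(BJ)/def2-SVP in the gas phase and a -2.6 kcal/mol reaction energy in electronic energy between the separate, relaxed molecules of the two sides at PBE0-D3(BJ)/def2-TZVP//B3LYP-D3(BJ)/def2-SVP in the gas phase.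

Now the shifts in the barrier against the geometry's own level. On the dispersion term: at B3LYP-D3(BJ)/def2-SVP, in electronic energy, the D3(BJ) dispersion term lowers the barrier, counted from the reactant at its lowest located minimum, by 2.5 kcal/mol. Set against B3LYP-D3(BJ)/def2-SVP, M06-2X/6-311+G(d,p)//B3LYP-D3(BJ)/def2-SVP raises the barrier, counted from the reactant at its lowest located minimum, by 3.8 kcal/mol, both in electronic energy in the gas phase. Set against B3LYP-D3(BJ)/def2-SVP, PBE0-D3(BJ)/def2-SVP//B3LYP-D3(BJ)/def2-SVP moves the barrier, counted from the reactant at its lowest located minimum, by 0.8 kcal/mol, which counts as about the same, both in electronic energy in the gas phase. Set against B3LYP-D3(BJ)/def2-SVP, PBE0-D3(BJ)/def2-TZVP//B3LYP-D3(BJ)/def2-SVP moves the barrier, counted from the reactant at its lowest located minimum, by 0.5 kcal/mol, which counts as about the same, both in electronic energy in the gas phase.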